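Question: how high is the barrier of the step `Fc1ccc([C:6]#[N+:7][CH2-:4])cc1.COC(=O)C[C:3]#[CH:8]>>COC(=O)C[C:3]1=[CH:8][C:6](c2ccc(F)cc2)=[N:7][CH2:4]1`, and how does that number depend on the kind of energy and on the point where the count begins?

C6 carries the fluorophenyl group and is bonded to N7, which bears a positive formal charge. N7 is bonded to the methylene end C4, which bears a negative formal charge. In the other molecule, C3 carries a methylene group that leads on to the methyl ester group, and C8 is the terminal alkyne carbon with one hydrogen. Two bonds form, C6-C8 and C4-C3. The product holds a five-membered ring.

The step drawn here, read from left to right, is a 1,3-dipolar cycloaddition of a nitrile ylide to an alkyne.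

From the structures, the forecaster expected a low barrier because the frontier orbitals of this high-energy dipole should lie close to those of an ordinary alkyne. The forecaster reasoned that the step would trade pi bonds for two new carbon-carbon sigma bonds. It expected a strongly downhill step once the charge-separated ylide was consumed.

The setting, unless another is named: electronic energy, ωB97M-V/def2-TZVP//B3LYP-D3(BJ)/def2-SVP, the gas phase, with a barrier measured from the separated molecules.

On this footing the saddle point has a barrier that comes to 8.0 kcal/mol in electronic energy above the separated molecules at ωB97M-V/def2-TZVP//B3LYP-D3(BJ)/def2-SVP in the gas phase. The blind forecast of 8.0 kcal/mol for the barrier in electronic energy above the separated molecules at ωB97M-V/def2-TZVP//B3LYP-D3(BJ)/def2-SVP in the gas phase is exactly the calculated value and counts as a hit.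

The bare electronic energy is only the first of several kinds of energy. Zero-point energy is the vibrational energy that a molecule retains even in its lowest state. With that term included, the step shows a barrier that comes to 9.1 kcal/mol in electronic energy with zero-point energy above the separated molecules at ωB97M-V/def2-TZVP//B3LYP-D3(BJ)/def2-SVP in the gas phase. Enthalpy comes next, with a barrier that comes to 8.9 kcal/mol in enthalpy above the separated molecules at ωB97M-V/def2-TZVP//B3LYP-D3(BJ)/def2-SVP in the gas phase. The passage to free energy brings a barrier that comes to 20.5 kcal/mol in free energy (harmonic, 1 atm) above the separated molecules at ωB97M-V/def2-TZVP//B3LYP-D3(BJ)/def2-SVP in the gas phase. Grimme's treatment of the low modes yields a barrier that comes to 22.4 kcal/mol in free energy (low modes after Grimme, 1 atm) above the separated molecules at ωB97M-V/def2-TZVP//B3LYP-D3(BJ)/def2-SVP in the gas phase. A change of standard state then brings a barrier that comes to 18.6 kcal/mol in free energy (harmonic, 1 M) above the separated molecules at ωB97M-V/def2-TZVP//B3LYP-D3(BJ)/def2-SVP in the gas phase. The low-mode treatment on that standard state shows a barrier that comes to 20.5 kcal/mol in free energy (low modes after Grimme, 1 M) above the separated molecules at ωB97M-V/def2-TZVP//B3LYP-D3(BJ)/def2-SVP in the gas phase.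

Every barrier so far starts from the separated molecules. The minimum at the reactant end of the path is a second starting point, since the two molecules form a complex there. The count from that complex shows a barrier that comes to 13.5 kcal/mol in electronic energy above the complex of the two partners at ωB97M-V/def2-TZVP//B3LYP-D3(BJ)/def2-SVP in the gas phase. In free energy the same zero yields a barrier that comes to 15.7 kcal/mol in free energy (harmonic, 1 M) above the complex of the two partners at ωB97M-V/def2-TZVP//B3LYP-D3(BJ)/def2-SVP in the gas phase.

Where does the step lead? The overall step shows a reaction energy that comes to -98.2 kcal/mol in electronic energy between the separate, relaxed molecules of the two sides at ωB97M-V/def2-TZVP//B3LYP-D3(BJ)/def2-SVP in the gas phase. The blind forecast of -62.0 kcal/mol for the reaction energy in electronic energy between the separate, relaxed molecules of the two sides at ωB97M-V/def2-TZVP//B3LYP-D3(BJ)/def2-SVP in the gas phase lies 36.2 kcal/mol over the calculated value. The path has a reaction energy that comes to -92.7 kcal/mol in electronic energy between the minima at the two ends of the path at ωB97M-V/def2-TZVP//B3LYP-D3(BJ)/def2-SVP in the gas phase. The same path also has a reaction energy that comes to -88.9 kcal/mol in electronic energy between the minima at the two ends of the path at B3LYP-D3(BJ)/def2-SVP in the gas phase.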